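The bonds that have to be made and broken carry their atom labels in the reaction as drawn: `CC(C)(C)[CH2:4][CH2:8][O:5][CH:1]=[O:9]>>CC(C)(C)[CH:4]=[CH2:8].[O:5]=[CH:1][OH:9]`. As drawn, from left to right, this step is an ester pyrolysis (syn elimination of an acid from a carboxylic or carbonic ester). The new bond on the product side is H4-O9, and gone are H4-C4 and C8-O5. On the left stands one molecule, `CC(C)(C)[CH2:4][CH2:8][O:5][CH:1]=[O:9]`, the formate ester of an alcohol whose two-carbon chain ends in a tert-butyl group. On the right stand two: the alkene `[CH2:8]=[CH:4]C(C)(C)C`, with the tert-butyl group on one end of its double bond, and formic acid, `[O:5]=[CH:1][OH:9]`. H4 passes from C4 to O9, the carbonyl oxygen of the ester. C4-C8 rises to a double bond. O5, which joins C8 to C1 in the ester, ends as the carbonyl oxygen of the acid: O5-C1 rises to a double bond, and C1-O9 drops to a single bond. At the transition state the reacting atoms form a ring of six atoms. C4 carries H4, another hydrogen and the tert-butyl group; C8 carries two hydrogens; C1 carries one hydrogen. The comparison is of electronic energies in the gas phase; each reaction energy is taken between the separate, relaxed molecules of the two sides; the two levels differ in how the energy is computed, not in the structures: the geometries are those of B3LYP-D3(BJ)/def2-SVP. At B3LYP-D3(BJ)/def2-SVP this step's reaction energy is 20.0 kcal/mol; at ωB97M-V/def2-TZVP it is 16.7 kcal/mol, a shift of -3.3 kcal/mol. Over 220 counted steps of this class, shifts run from -3.3 kcal/mol to -0.9 kcal/mol in eight cases of ten, with a median of -2.0 kcal/mol; this step, one of those counted, lies at the lower end of that span. As to a further step of the class, its reaction energy at B3LYP-D3(BJ)/def2-SVP less 2.0 kcal/mol stands for the one at ωB97M-V/def2-TZVP; 1.3 kcal/mol is the margin (how far that span reaches from its median); the margin tells how well the one level can stand in for the other in this class, not how accurate either is. Worked on this step, 20.0 kcal/mol less 2.0 kcal/mol makes 18.0 kcal/mol; the value computed at ωB97M-V/def2-TZVP is 16.7 kcal/mol; the difference, 1.3 kcal/mol, is inside the margin.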